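The groups on and next to the reacting atoms can be read directly from the reaction as drawn, `C[O:5][C:1](=[CH2:3])[C:2](=[OH+])/[CH:8]=[CH:9]/Cl>>C[O:5][C+:1]1[CH2:3][C@@H:9](Cl)[CH:8]=[C:2]1O`. As drawn, from left to right, this step is a Nazarov cyclisation. The reactant is an open-chain monocation whose backbone runs through five carbons in the sequence C3, C1, C2, C8, C9. C2 stands at the centre of that chain, and it bears an oxygen drawn with a double bond, one hydrogen and the formal positive charge. C1 is bonded to C2 and carries the methoxy group through O5, and it is doubly bonded to C3, a methylene end. C8 is also bonded to C2, and it bears one hydrogen and is doubly bonded to C9. C9 holds one hydrogen and the chlorine atom. The two ends of the chain, C3 and C9, share no bond in the reactant.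

Reactant and product are isomers, and no atom enters or leaves. One bond forms and none breaks. C3-C9 forms and closes the chain. C3-C1 drops to a single bond, and C8-C9 drops to a single bond as well. C2-C8 rises to a double bond, and the bond from C2 to its oxygen drops to a single bond. New in the product is a ring of five carbons. C1 in that ring now bears the formal positive charge beside its methoxy group, C2 bears a hydroxyl group, and C9 is a stereocentre that keeps its chlorine.

On geometries from B3LYP-D3(BJ)/def2-SVP throughout: electronic energies in the gas phase, with barriers from the reactant at its lowest located minimum. Between M06-2X/def2-TZVP and ωB97M-V/def2-TZVP this step's barrier moves by -1.0 kcal/mol: from 23.0 kcal/mol to 22.0 kcal/mol. That move has a median of -0.7 kcal/mol in its class (130 steps computed alike) and runs from -1.4 kcal/mol to -0.2 kcal/mol in eight of ten: this step lies inside that span. In eight of ten or more of these steps the class's median, added to the barrier at M06-2X/def2-TZVP, gave the barrier at ωB97M-V/def2-TZVP to within 0.7 kcal/mol: on a next step of the class computed alike allow for that much. For this step the sum is 22.3 kcal/mol and the barrier at ωB97M-V/def2-TZVP 22.0 kcal/mol: 0.3 kcal/mol apart, within the allowance; without the median added the miss is 1.0 kcal/mol; this step is itself among the 130 steps counted.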